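Notes on one swap. In `[CH2:9]=[CH:7]COC` the group on C7 is methoxymethyl: a methylene carbon bonded to C7, then oxygen, then methyl. In `[CH2:9]=[CH:7]SC` the group on C7 is methylthio: sulfur bonded straight to C7, then methyl. The rest stays put: C9 is the methylene end of the double bond in both, and the other partner is `[CH:1]#[N+:5][O-:8]` in both, a chain of C1, N5 and O8 with one hydrogen on C1.

Labelled, the two reactions are `[CH:1]#[N+:5][O-:8].COC[CH:7]=[CH2:9]>>COC[C@@H:7]1[CH:1]=[N:5][O:8][CH2:9]1` and `[CH:1]#[N+:5][O-:8].CS[CH:7]=[CH2:9]>>CS[C@H:7]1[CH:1]=[N:5][O:8][CH2:9]1`. In each, C1-C7 forms, O8-C9 forms, C7-C9 drops to a single bond, C1-N5 drops from a triple to a double bond, and a ring of five atoms closes with the group still on C7. The varied group sits directly on an atom that gains a bond. C9, the neighbour of C7, gains one as well.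

Open questions. What does the swap do to the barrier? How long is each new bond at the saddle point in each member? Where does each reaction end?

Energies now. Barriers are counted from the separated molecules; unless something else is named they are given in electronic energy, in the gas phase, at ωB97M-V/def2-TZVP//B3LYP-D3(BJ)/def2-SVP. For the swap itself, from the methylthio member to the methoxymethyl member the barrier in electronic energy above the separated molecules at ωB97M-V/def2-TZVP//B3LYP-D3(BJ)/def2-SVP in the gas phase goes down by 2.7 kcal/mol, from 17.9 kcal/mol to 15.2 kcal/mol.

On to the saddle points, where the reacting atoms form a ring of five atoms in both members. The group stands on C7. The bond to ask about next is C1-C7, the new bond at that atom. C1-C7 at the transition state of the methylthio member, 2.15 Å, is shorter than that bond at the transition state of the methoxymethyl member, 2.20 Å. Then O8-C9, the new bond at C9, one atom away from the carbon that carries the group. O8-C9 at the transition state of the methylthio member, 2.33 Å, is shorter than that bond at the transition state of the methoxymethyl member, 2.37 Å.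

Lengths alone leave out the bond orders. The bond orders are of Wiberg's kind, in the IAO basis, at B3LYP-D3(BJ)/def2-SVP. How far have the bonds come at these saddle points, and how evenly do they change? The transition state is early in both members. On the two forming bonds, the two members are about the same in the mean share of their change in bond order that the two forming bonds have made and the synchronicity, all at the transition state.

Now the end of the step. Each reaction closes the same ring, with its own group on C7: `COC[C@@H]1C=NOC1` and `CS[C@H]1C=NOC1`. The reaction energy in electronic energy between the separate, relaxed molecules of the two sides at ωB97M-V/def2-TZVP//B3LYP-D3(BJ)/def2-SVP in the gas phase for the methylthio member, -47.0 kcal/mol, is higher than that for the methoxymethyl member, -49.2 kcal/mol.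

Last, the two barriers again, from the geometry optimisation itself: the barrier in electronic energy above the separated molecules at B3LYP-D3(BJ)/def2-SVP in the gas phase for the methylthio member, 13.4 kcal/mol, is higher than that for the methoxymethyl member, 10.8 kcal/mol.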